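How high is the barrier when one ring must swing past another? I turn to the drawings and take them one at a time. The origin of both energies and geometries is OrbMol v2 (a neural network potential). I begin with the bond that turns in each.

First comes molecule A: `[cH:5]1[c:1]([c:3](Cl)oc1C(=O)N[C@H]1[C@@H](c2ccc(C(F)(F)F)cc2)CNC1)-[c:7]1[n:6](nc[c:2]1Cl)[CH3:4]`. A furan ring carries an amide, and the amide nitrogen leads to a pyrrolidine ring with a trifluoromethyl-bearing benzene ring. The same furan ring holds a pyrazole ring through C7-C1. Of the four atoms beside the axis of molecule A, C3 bears a chlorine, C5 bears a hydrogen, N6 bears a methyl group and C2 bears a chlorine. I swing one ring through in my head. In the flat form of molecule A N6 lines up with C5, and C2 with C3.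

Next is molecule B: `C(CC)N(Cc1c(C(F)(F)F)[n:16][c:12]2n1c[c:13]([n:10]2-[c:9]1[c:14](cc(C)c[c:11]1[Cl:15])C)Cl)CC1CC1`. N10 sits in a pair of fused rings, and C9 sits in a benzene ring. The fused pair carries a trifluoromethyl group and a side chain ending in an amine. That amine nitrogen holds a propyl group and a cyclopropylmethyl group. A further methyl group sits opposite C9 on the benzene ring. Around N10-C9 of molecule B, C14 bears a methyl group, C11 bears a chlorine, C12 belongs to a fused ring and C13 bears a chlorine. I make the same mental swing here. Going through the plane brings C12 of molecule B past C11 and C13 past C14.

Last is molecule C: `[n:22]1nc([c:20]([CH3:19])[n:18]1-[c:17]1[c:21](Cl)cc(C(F)(F)F)c[c:23]1[Cl:24])CC`. N18 belongs to a triazole ring with an ethyl group on the carbon beside C20. C17 belongs to a benzene ring with a trifluoromethyl group opposite it. Around N18-C17 of molecule C, C21 bears a chlorine, C23 bears a chlorine, C20 bears a methyl group and N22 is bare. In the flat form of molecule C C20 lines up with C23, and N22 with C21.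

I now have all three side by side. Each shows a biaryl-type turn through the plane. The motion is shared, and the neighbours differ. How do the barriers rank? I go to the numbers. Barriers start from the starting minimum, as gas-phase electronic energy. I find a climb of 8.6 kcal/mol to the saddle point for molecule A. Each barrier comes from one starting conformer only. I follow the angle along the path. At the saddle point the twist of one ring against the other of molecule A comes to 1°; it is about 55° before the turn and about 55° after the turn. Where N6 of molecule A passes C5, the nearest approach is H4···H5 at 2.08 Å. The end minus the start of molecule A comes to 0.7 kcal/mol, and the two count as level.

On the second axis I read a saddle point 43.6 kcal/mol above the start for molecule B. At the transition state the angle between the two ring planes of molecule B comes to 5°; it is about 75° before the turn and about 75° after the turn. At the transition state, where C12 of molecule B meets C11, N16···Cl15 is down to 2.80 Å. End minus start of molecule B comes to 0.1 kcal/mol, and the two count as level.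

The third axis gives a climb of 29.3 kcal/mol to the saddle point for molecule C. The angle between the two ring planes of molecule C moves from about 90° through 5° in the transition structure to about 90°. On the edge where C20 of molecule C faces C23, the closest contact at the transition state is H19···Cl24 at 2.60 Å. End minus start of molecule C is 0.1 kcal/mol, too little to call one the lower.

I note what stands behind these numbers. The potential was trained to match ωB97M-V with def2-TZVPD. I also note the extent of the search. Each molecule has one located saddle point here, and more may exist. I look again at the amide, the amine chain and the ethyl group. These molecules differ in more than the groups beside the axis. Now I can answer my ranking question. From the lowest barrier to the highest the order is molecule A, molecule C, molecule B.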